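The question: for the step `COC[S@@:1](C)=O.C[C@@:6]1(C(F)(F)F)[O:9][O:7]1>>COC[S@@:1](C)(=O)=[O:9].C[C:6](C(F)(F)F)=[O:7]`, how high is the barrier, how far have O9-O7 and O9-C6 stretched at the transition state, and where on the path does that transition state stand?

The forecaster pictured the lone pair on S1 attacking O9 of the peroxide ring. The step drawn here, read from left to right, is an oxidation of a sulfoxide to a sulfone by a dioxirane. Partner A is `COC[S@@:1](C)=O`, which bears S1, and partner B is `C[C:6]1(C(F)(F)F)[O:9][O:7]1`, which bears C6, O7 and O9. Partner B is drawn as a three-membered ring. That ring holds C6, O7 and O9, and C6 also bears a methyl group and the trifluoromethyl group. In partner A, S1 bears a methyl group, one oxygen and the methoxymethyl arm. One bond forms and two break as drawn: S1-O9 forms, while O9-O7 and O9-C6 break. The product side shows O9 on S1 as the second sulfur oxygen, and O7 on C6 as the oxygen of a ketone.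

The forecaster argued that the trifluoromethyl group would make O9 a much better electrophile. It reasoned that the oxygen already on sulfur would make the sulfoxide a poorer nucleophile than a sulfide. The forecaster judged that a reactive oxidant meeting a sluggish nucleophile would fix the height of the barrier. The forecaster expected the weak peroxide bond O9-O7 to carry the motion at the saddle point. It thought that O9-C6 would stretch less, since the carbonyl should form only after the oxygen had departed. The forecaster reasoned that a weak nucleophile should push the transition state further along than for a sulfide, and it judged the position to be central.

Turning to the energies, unless something else is named, an energy here is an electronic energy at ωB97M-V/def2-TZVP on geometries from B3LYP-D3(BJ)/def2-SVP in the gas phase and a barrier is counted from the complex of the two partners. The overall step comes to a -78.2 kcal/mol reaction energy at ωB97M-V/def2-TZVP//B3LYP-D3(BJ)/def2-SVP in the gas phase, in electronic energy, between the minima at the two ends of the path. The climb to the saddle point is the next question. Keeping the structures of the saddle point and of the minima on both sides as B3LYP-D3(BJ)/def2-SVP gave them, the barrier in electronic energy above the complex of the two partners in the gas phase is 4.4 kcal/mol at B3LYP-D3(BJ)/def2-SVP, 3.5 kcal/mol at B3LYP-D3(BJ)/def2-TZVP, 15.2 kcal/mol at M06-2X/6-311+G(d,p), 16.6 kcal/mol at M06-2X/def2-TZVP and 14.3 kcal/mol at ωB97M-V/def2-TZVP. The blind forecast of 12.5 kcal/mol for the barrier in electronic energy above the complex of the two partners at ωB97M-V/def2-TZVP//B3LYP-D3(BJ)/def2-SVP in the gas phase was 1.8 kcal/mol too low, which counts as a hit.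

The geometry of the peroxide ring comes next. The optimised structures have O9-O7 measuring 1.50 Å at the reactant end of the path and O9-O7 measuring 1.77 Å at the transition state. The forecast of 1.98 Å for O9-O7 was 0.21 Å too long. The bond from the transferring oxygen to carbon shows O9-C6 measuring 1.38 Å at the reactant end of the path and O9-C6 measuring 1.39 Å at the transition state. The forecast of 1.55 Å for O9-C6 was 0.16 Å too long. For the new bond to sulfur, the calculation has S1-O9 measuring 2.31 Å and S1-O9 measuring 1.48 Å at the product end of the path.

Which frontier orbitals face each other? Partner A offers the HOMO of partner A at -6.0 eV at B3LYP-D3(BJ)/def2-SVP, and partner B offers the LUMO of partner B at -1.4 eV at B3LYP-D3(BJ)/def2-SVP. The gap from the HOMO of partner A to the LUMO of partner B at B3LYP-D3(BJ)/def2-SVP, 4.6 eV, is smaller than the gap from the HOMO of partner B to the LUMO of partner A at B3LYP-D3(BJ)/def2-SVP, 8.8 eV. The electrons are the next thing to follow. Charges are IAO charges and bond orders are Wiberg bond orders in the IAO basis, at B3LYP-D3(BJ)/def2-SVP. At the saddle point, partner A has given up 0.35 e of charge at the transition state, and partner B has taken up 0.35 e of charge at the transition state. On the sulfur atom the calculation has a charge of 1.00 e on S1 at the reactant end of the path and a charge of 1.17 e on S1 at the transition state. The transferring oxygen shows a charge of -0.22 e on O9 at the reactant end of the path and a charge of -0.35 e on O9 at the transition state.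

What does each partner pay to take up its shape at the saddle point? The electronic distortion energy of partner B at B3LYP-D3(BJ)/def2-SVP in the gas phase, 14.3 kcal/mol, is larger than that of partner A, 1.8 kcal/mol. Against that cost stands an electronic interaction energy of -23.9 kcal/mol between the two distorted partners at the transition state at B3LYP-D3(BJ)/def2-SVP in the gas phase.

The last question is where the saddle point stands on the path, and the bonds themselves answer it. The optimised saddle point carries an S1-O9 bond order of 0.22 at the transition state, an O9-O7 bond order of 0.61 and an O9-C6 bond order of 0.91. Beside them stands an O7-C6 bond order of 1.02. Along the path the bonds change in one stage. As to sequence, along the path O9-O7 changes before S1-O9, and along the path O9-C6 lags behind O9-O7. Counted as progress, S1-O9 has covered 19% of the way to its product bond order at the transition state, and O9-O7 has covered 36% of the way to its product bond order. For the remaining bond, O9-C6 has covered 2% of the way to its product bond order. On average the three forming and breaking bonds stand at 19% of their change in bond order. As to the position of the saddle point, the blind forecast that the transition state would be central does not hold: this is an early transition state.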